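`CCO[C@]1(C)C[C@@H:3]2[C:6](=O)[O:1][C@H:9]1[CH:5]=[CH:8]2>>O=[C:6]=[O:1].CCO[C@]1(C)C[CH:3]=[CH:8][CH:5]=[CH:9]1`

`C[C@@]1(c2ccccc2)C[C@@H:3]2[C:6](=O)[O:1][C@H:9]1[CH:5]=[CH:8]2>>O=[C:6]=[O:1].C[C@@]1(c2ccccc2)C[CH:3]=[CH:8][CH:5]=[CH:9]1`

One class holds both reactions shown: taken from left to right as drawn, either one is a retro-Diels-Alder loss of carbon dioxide from the bicyclic adduct of a 2-pyrone and an alkene.

One change separates the two structures: the ring carbon bonded to C9 bears an ethoxy group in the ethoxy member and a phenyl group in the phenyl member. The ethoxy group is attached through its oxygen, the phenyl group through a ring carbon.

Left-hand side of each reaction: a single bicyclic molecule with bridgeheads C3 and C9. Three two-atom bridges join them: the lactone bridge of C6 and O1, with a carbonyl oxygen on C6; the alkene bridge of C5 and C8; and a saturated bridge of a methylene carbon and the substituted ring carbon.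

Right-hand side: two molecules. One is carbon dioxide, built from C6, O1 and the carbonyl oxygen. The other is a six-membered carbon ring with two double bonds.

Bond changes, the same in both members: C3-C6 breaks and C9-O1 breaks. C3-C8 rises to a double bond, and so does C5-C9. C8-C5 drops to a single bond. O1-C6 rises to a double bond.

Now the changed group. It sits on none of the atoms whose bonds change. On the left, its ring carbon is bonded to the bridgehead C9, and the methylene carbon stands between that ring carbon and C3. On the right, its ring carbon is bonded to C9, now an end of the C5-C9 double bond, and the methylene carbon separates it from C3, now an end of the C3-C8 double bond.

The same structures, optimised at B3LYP-D3(BJ)/def2-SVP, are used for both kinds of energy, and the harmonic frequencies come from that level; a difference of 1.0 kcal/mol or less is too close to call; above that, the lower reaction energy is the more negative or less positive one; for both members the reaction energy is taken between the separate, relaxed molecules of the two sides, right-hand side less left-hand side; the four reaction energies are computed at B3LYP-D3(BJ)/def2-SVP for the gas phase; in the free energies the temperature is 298.15 K and each molecule is an ideal gas at 1 atm; two product molecules have more free motion than the one reactant had, and only the free energy counts that gain of entropy.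

The reaction energies in electronic energy are -2.5 kcal/mol (the ethoxy member) and -4.4 kcal/mol (the phenyl member): the phenyl member is lower in reaction energy by 1.9 kcal/mol.

In free energy the reaction energy of the ethoxy member is -18.3 kcal/mol and that of the phenyl member -19.9 kcal/mol: a difference of 1.6 kcal/mol, and the phenyl member lies lower.

The difference, the phenyl member's reaction energy less the ethoxy member's, is what a formal exchange would cost or give: the phenyl member's reaction forwards together with the ethoxy member's backwards.

From electronic energy to free energy, -15.8 kcal/mol is the shift of the ethoxy member's reaction energy and -15.5 kcal/mol that of the phenyl member's; that takes the difference from -1.9 kcal/mol to -1.6 kcal/mol: a change of 0.3 kcal/mol.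

For this class the count runs over 107 pairs, which draw on 109 reactions: by size, reaction energies shift by 15.3 kcal/mol in the median and differences change by 0.3 kcal/mol; eight in ten differences change by no more than 0.8 kcal/mol; of 50 pairs with a lower member in electronic energy, that member is still the lower in free energy in 47, the other one in none, and the call is too close in 3; the pairs counted for the class include this pair.

For one more pair from the class, the difference in electronic energy serves as the estimate in free energy, to within 0.8 kcal/mol eight times out of ten; the ranking is kept in 47 of 50 ranked pairs; single reaction energies are shifted at least twice as much, 15.3 kcal/mol against 0.3 kcal/mol in the median; the accuracy of the harmonic treatment is not what these counts test.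

Held against that rule, this pair's difference changes by 0.3 kcal/mol, within the rule's 0.8 kcal/mol; the ranking is the same both times: the phenyl member lies lower in electronic energy and in free energy.

How often such an estimate holds was counted on some computed cases of the class; for further cases it may hold less often.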